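What does this silyl-substituted methoxy ring do in this step, and how high is its barrier?

Let us take it from the drawing. The reaction as drawn is `CO[C:3]1=[CH:4][CH:9]=[CH:6][C@@H:2]1[SiH:1](C)C>>CO[C:3]1=[CH:2][C@@H:6]([SiH:1](C)C)[CH:9]=[CH:4]1`. Start with the groups on the left of the arrow. The ring is five-membered and runs C2, C3, C4, C9, C6 and back to C2. C2 is its one saturated carbon: it carries a hydrogen and the dimethylsilyl group, whose silicon is Si1. On one side of C2 stands C3, which carries the methoxy group and is double-bonded to C4. On the other side of C2 stands C6, which carries one hydrogen and is double-bonded to C9. C4 and C9 each carry a hydrogen and are joined by a single bond.

Now look to the right of the arrow. The methoxy group still stands on C3, and the ring still has five members. The dimethylsilyl group now stands on C6, so C6 is the saturated carbon, and C2, with its hydrogen, is double-bonded to C3. The other double bond now joins C9 and C4. So the silicon has passed from one ring carbon to its immediate neighbour, and Si1 keeps its hydrogen and its two methyl groups. The carbon skeleton stays intact: no carbon-carbon bond forms or breaks outright. Si1-C2 breaks and Si1-C6 forms in the same step, while the four ring bonds that run from C2 through C3, C4 and C9 to C6 swap between single and double. The height of the barrier is the remaining question.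

Energies are electronic, at B3LYP-D3(BJ)/def2-SVP; the barrier is counted from the minimum at the reactant end of the path; each number in a solvent rests on single points at the gas-phase geometries and is set against the gas phase; 0.5 kcal/mol or less counts as about the same. The calculation finds a barrier of 14.6 kcal/mol in the gas phase. In the conductor-like model acetonitrile lowers the barrier by 0.1 kcal/mol and toluene lowers it by 0.1 kcal/mol: both count as about the same as in the gas phase. In SMD acetonitrile lowers the barrier by 0.1 kcal/mol and toluene leaves it unchanged to the tenth of a kcal/mol: both count as about the same as in the gas phase. For each solvent the two continuum models, the conductor-like one and SMD, give barriers within 0.5 kcal/mol of each other. Charges are IAO charges. The labelled atoms are Si1, the silicon of the dimethylsilyl group, and the ring carbons C2, C3, C4, C6 and C9; at them Si1-C2 breaks, Si1-C6 forms, C2-C3 and C9-C4 each rise to a double bond, and C6-C9 and C4-C3 each drop to a single bond. The labelled atoms bear about as much charge, whatever its sign, at the transition state as at the reactant end of the path. In every 100 steps computed alike whose labelled atoms bear about as much charge, signs aside, at the transition state, acetonitrile in the conductor-like model lowers the barrier in 48, raises it in 17 and leaves it about the same in 35: this step belongs to the 35 with about the same barrier; in SMD acetonitrile leaves this step's barrier about the same.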